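Notes on this one, groups at the reacting atoms first, with the reaction as drawn: `FC(F)(F)[C:5]1=[C:8](c2ccccn2)[CH2:9][C:7](=[O:4])[CH2:6]1>>[O+:4]#[C-:7].FC(F)(F)[C:5]([C:8](c1ccccn1)=[CH2:9])=[CH2:6]`. The reactant is a single neutral molecule, a five-membered ring made of C5, C8, C9, C7 and C6. C7 is the carbonyl carbon of the ketone and carries O4 through a double bond. Its two ring neighbours, C6 and C9, are methylene carbons with two hydrogens each. C6 is also bonded to C5, which carries the trifluoromethyl group. C9 is also bonded to C8, which carries a pyridine ring, attached through the ring carbon next to the pyridine nitrogen. C5 and C8 are the two ends of the ring's carbon-carbon double bond. As drawn, from left to right, this step is a cheletropic loss of carbon monoxide from a cyclic ketone to a diene. Two bonds break, C9-C7 and C6-C7, and both belong to the carbonyl carbon, so C7 ends up bonded to O4 alone. C7-O4 is a double bond in the ketone and a triple bond in carbon monoxide, which is drawn with a formal positive charge on O4 and a formal negative charge on C7. On the other product side, C9-C8 rises to a double bond and C5-C6 rises to a double bond, while C8-C5 drops to a single bond. What is new in the diene is an open chain with methylene ends at C6 and C9, and a single bond joining its two substituted carbons. In this class one molecule passes through the saddle point; level, geometries and harmonic frequencies: B3LYP-D3(BJ)/def2-SVP; an ideal gas, 298.15 K, 1 atm; barriers count from the reactant at its lowest located minimum. Zero-point energy, thermal enthalpy and entropy all change on the way up; the first two changes, and minus the temperature times the third, make the electronic barrier a free energy of activation. This step's barrier is 55.5 kcal/mol in electronic energy and 53.0 kcal/mol in free energy: a correction of -2.5 kcal/mol. A lone molecule gives up neither its translation nor much of its rotation on the way up, so the entropy term stays small: -0.5 kcal/mol. The class is counted over 386 steps: their median correction is -3.0 kcal/mol, and four in five of them fall between -3.6 kcal/mol and -2.4 kcal/mol; the step told here lies inside that range. On a further step of the class take 3.0 kcal/mol off the electronic barrier and keep a margin of 0.6 kcal/mol: that held in at least four of five counted steps. On this step the rule predicts 52.5 kcal/mol, the calculation finds 53.0 kcal/mol, 0.5 kcal/mol away, inside the margin.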